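Put yourself in the forecaster's seat, with only `OC[C@H:6]([CH2:1][CH:9]=[CH2:8])[CH:5]=[CH2:4]` and `OC/[CH:6]=[CH:5]/[CH2:4][CH2:8][CH:9]=[CH2:1]` to look at. The forecaster pictured the six carbons C4, C5, C6, C1, C9 and C8 drawn up into a ring, with six electrons moving round it. What can you read off the drawings yourself? C1-C6 breaks, and C8-C4 forms between the two alkene ends. C9-C1 rises to a double bond and so does C6-C5. C8-C9 drops to a single bond, and C5-C4 drops to a single bond likewise. The hydroxymethyl group stands on C6, and it stays there.

Now the reasoning toward the numbers. The forecaster reasoned that an unactivated diene would need a strong thermal push. It reasoned further that freezing the flexible chain into an ordered ring should add an entropic cost to the free energy. The forecaster thought that one alkyl-type group on C6 would ease the barrier only slightly. As for geometry, the forecaster argued that this group should stabilise the allyl-like fragment that would develop as C1-C6 stretches. It therefore expected the breaking bond to be somewhat longer than the forming one at the saddle point. The hydroxyl group was thought to lie too far from the ring to matter. And where along the way would the saddle point lie? The forecaster judged that bond breaking and bond forming should be balanced, so it expected a transition state midway between the two sides.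

That is all you can do with paper alone. Turn now to the calculation, and begin with the shape. The reacting atoms form a ring of six atoms at the transition state, a chair, and the path runs in one stage.

How long are the two partial bonds? Take the forming bond to start. The optimised saddle point has a C8-C4 distance of 2.10 Å at the transition state, on its way to a C8-C4 distance of 1.54 Å at the product end of the path. On that length, the blind forecast of 1.98 Å for C8-C4 at the transition state came out 0.12 Å too short, which counts as a hit. Next the breaking bond, which starts from a C1-C6 distance of 1.54 Å at the reactant end of the path. At the saddle point you find a C1-C6 distance of 2.08 Å at the transition state. The forecast of 2.04 Å for C1-C6 came out 0.04 Å too short, which counts as a hit. Set the two side by side: C8-C4 at the transition state, 2.10 Å, and C1-C6, 2.08 Å, are about the same.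

Lengths are one measure; how the electrons are shared is another. A word on terms before we go on: by bond order is meant the Wiberg bond order in the IAO basis, by charge the IAO charge, at B3LYP-D3(BJ)/def2-SVP. The two partial bonds carry a bond order of 0.46 for C8-C4 at the transition state and a bond order of 0.47 for C1-C6. Round the rest of the ring the computed values are a bond order of 1.43 for C9-C1, a bond order of 1.40 for C6-C5 and a bond order of 1.45 for C8-C9. The sixth bond closes the ring with a bond order of 1.45 for C5-C4. How far along does that put each of the two bonds? For the new bond, C8-C4 has covered 47% of the way to its product bond order. For the old one, C1-C6 has covered 52% of the way to its product bond order. Averaged, on average the two forming and breaking bonds stand at 50% of their change in bond order. As to the place of the saddle point, the blind forecast that the transition state would be central holds: this is a central transition state.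

Does charge pile up anywhere? Look at the two ends that join. C8 goes from a charge of -0.30 e on C8 at the reactant end of the path to a charge of -0.26 e on C8 at the transition state. C4 goes from a charge of -0.30 e on C4 at the reactant end of the path to a charge of -0.25 e on C4 at the transition state.

Only the energies are left, and you need a convention for them: unless something else is named, an energy here is a free energy (low modes after Grimme, 1 atm) at ωB97M-V/def2-TZVP on geometries from B3LYP-D3(BJ)/def2-SVP in the gas phase, and a barrier is counted from the reactant at its lowest located minimum. What does the reaction itself come to? Between the two isomers the calculation finds a 0.5 kcal/mol reaction energy in free energy (low modes after Grimme, 1 atm) between the separate, relaxed molecules of the two sides at ωB97M-V/def2-TZVP//B3LYP-D3(BJ)/def2-SVP in the gas phase. Does a surrounding medium matter for the climb? In the acetonitrile model, going from the gas phase to the SMD (solvation model based on density) continuum model of acetonitrile at B3LYP-D3(BJ)/def2-SVP, in electronic energy, moves the barrier, counted from the reactant at its lowest located minimum, by 0.4 kcal/mol, which counts as about the same. In the toluene model, going from the gas phase to the SMD (solvation model based on density) continuum model of toluene at B3LYP-D3(BJ)/def2-SVP, in electronic energy, moves the barrier, counted from the reactant at its lowest located minimum, by 0.4 kcal/mol, which counts as about the same. How high is the climb, then? One functional yields a barrier in free energy (low modes after Grimme, 1 atm) above the reactant at its lowest located minimum at B3LYP-D3(BJ)/def2-TZVP//B3LYP-D3(BJ)/def2-SVP in the gas phase that comes to 32.7 kcal/mol. Another yields a barrier in free energy (low modes after Grimme, 1 atm) above the reactant at its lowest located minimum at M06-2X/def2-TZVP//B3LYP-D3(BJ)/def2-SVP in the gas phase that comes to 36.8 kcal/mol. The level that serves as our convention has a barrier in free energy (low modes after Grimme, 1 atm) above the reactant at its lowest located minimum at ωB97M-V/def2-TZVP//B3LYP-D3(BJ)/def2-SVP in the gas phase that comes to 38.9 kcal/mol. Against that value, the blind forecast of 35.0 kcal/mol for the barrier in free energy (low modes after Grimme, 1 atm) above the reactant at its lowest located minimum at ωB97M-V/def2-TZVP//B3LYP-D3(BJ)/def2-SVP in the gas phase came out 3.9 kcal/mol too low.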